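The opening thought on seeing `COc1cc(OC)nc(NC(=O)NS(=O)(=O)c2c([S@@+]([O-])c3ccccc3)nc3c[cH:6][cH:4][cH:5]n23)n1.[CH3:1]>>COc1cc(OC)nc(NC(=O)NS(=O)(=O)c2c([S@@+]([O-])c3ccccc3)nc3n2[C@@H:5]([CH3:1])[CH:4][CH:6]=C3)n1` is of a methyl radical meeting a fused ring system. C5-C1 is the one bond that forms as drawn, and C5 is bonded to the bridgehead nitrogen of the six-membered ring. The five-membered ring carries the sulfonyl group and the sulfoxide-type sulfur. The drawing shows an addition of a small carbon radical to a carbon of a six-membered aromatic ring.

The forecaster pictured the methyl radical attacking C5 and making that carbon tetrahedral. It reasoned that the unpaired electron should land on C4 and spread through C6. The forecaster reasoned from methyl addition to plain benzene as a yardstick. It argued that this ring should be less aromatic than benzene. It also argued that the withdrawing groups should make the system electron-poor, which would suit a mildly nucleophilic methyl radical. A well-delocalized product radical should make the step clearly exothermic and lower the barrier further. The forecaster expected some penalty at C5 from the nearby sulfonyl group. It judged that a methyl coming in roughly perpendicular to the ring should avoid the worst of this. It also expected C5 to lose some conjugation with the nitrogen lone pair. The forecaster concluded that the barrier should lie a little below that for benzene. It reasoned that such a step should have an early transition state with a long forming bond.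

Energies are gas-phase electronic energy, measured from the separated molecules. The source of both geometries and energies is OrbMol v2, which is a neural network potential.

This step carries a 4.8 kcal/mol barrier. The blind forecast of 6.5 kcal/mol for the barrier lay 1.7 kcal/mol too high. Between the two sides the calculation puts a reaction energy that comes to -30.6 kcal/mol between the separated, relaxed molecules of the two sides. The barrier belongs to one initial conformer.

Now the geometry, one picture at a time. The reactant has C4-C5 of length 1.35 Å at the path's reactant end and a C6-C4 distance of 1.42 Å at the reactant end of the path. In the drawn product, C5 carries C1 and one hydrogen, and C4 bears the unpaired electron. The optimised product has a C5-C1 length of 1.53 Å at the path's end, with C4-C5 at 1.50 Å at the product end of the path and a C6-C4 distance of 1.36 Å in the path's last minimum. The transition state has a C4-C5 distance of 1.38 Å in the transition state and a C6-C4 distance of 1.40 Å in the transition structure. It also has C5-C1 at 2.28 Å at the saddle point. The guess of 2.32 Å for C5-C1 ended up 0.04 Å too long. The potential mimics ωB97M-V with def2-TZVPD. A fit to DFT on steps of this kind raised the energy of the separated reactants by four tenths of a kcal/mol.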